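`C[CH2:3][OH:6].FC(F)(F)[C:5](c1ccoc1)=[O:4]`

Which bonds have to be made and broken among H3, C3, O6, H6, C5 and O4 in `C[CH2:3][OH:6].FC(F)(F)[C:5](c1ccoc1)=[O:4]>>C[CH:3]=[O:6].FC(F)(F)[C@H:5](c1ccoc1)[OH:4]`, and what sits at those atoms?

The step drawn here, read from left to right, is an uncatalysed transfer of two hydrogens from an alcohol to a carbonyl group.

H3-C5 forms and H6-O4 forms, while H3-C3 breaks and O6-H6 breaks. H3 passes from C3 to C5, and H6 passes from O6 to O4. C3-O6 rises to a double bond, and C5-O4 drops to a single bond.

Now take the atoms in turn. The alcohol on the left is ethanol: C3 carries a methyl group, H3, a further hydrogen and O6, and O6 carries H6. In the ketone on the left, C5 carries the double bond to O4, a trifluoromethyl group and a furan ring. The furan is a five-membered ring of four carbons and one oxygen, and the ring carbon bonded to the carbonyl carbon has no bond to the ring oxygen.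

On the right, C3 carries the methyl group, a hydrogen and the double bond to O6, which makes that molecule acetaldehyde. C5 carries the former H3, O4 with the former H6, the trifluoromethyl group and the furan ring, four different substituents, and the product alcohol is drawn with one defined configuration at C5.

The zero of every barrier is the separated molecules; barriers are told in electronic energy, at B3LYP-D3(BJ)/def2-SVP; a solvent model enters by single points alone, on the geometries optimised in the gas phase. In a conductor-like polarizable continuum model of acetonitrile this step's barrier is 20.9 kcal/mol; in the SMD (solvation model based on density) continuum model of acetonitrile it is 20.2 kcal/mol, and the shift is -0.7 kcal/mol. Looking at all 249 counted steps of this class, the shifts centre on a median of -0.8 kcal/mol, with eight of ten inside -1.0 kcal/mol to -0.5 kcal/mol; this step is one of the counted; it lies within that span. Should a further step of the class come up, take 0.8 kcal/mol off the value in the conductor-like model of acetonitrile, and the result estimates that step's barrier in the SMD model of acetonitrile; that estimate has a margin of 0.3 kcal/mol, the farthest that the span runs from its median; the margin is as wide as the shift scatters in the class and says nothing of a model's accuracy. Carried out on this step, the rule gives 20.9 kcal/mol less 0.8 kcal/mol, that is 20.1 kcal/mol, and the calculation in the SMD model of acetonitrile has 20.2 kcal/mol, a distance of 0.1 kcal/mol, inside the margin; had nothing been taken off, 0.7 kcal/mol would lie between the two. On the same geometries the more reliable ωB97M-V/def2-TZVP puts this step's gas-phase barrier 9.0 kcal/mol higher than B3LYP-D3(BJ)/def2-SVP does.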